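`C[C:2](/[CH:3]=[C:8](/c1cccc(Cl)c1)[CH:5]=[CH2:7])=[C:4]=O`

In the open chain of the reactant, a methyl group sits on C2, right beside the ketene carbon C4, and a phenyl ring with chlorine in the meta position sits on C8, an inner carbon of the diene part: `C[C:2](/[CH:3]=[C:8](/c1cccc(Cl)c1)[CH:5]=[CH2:7])=[C:4]=O>>C[C:2]1=[CH:3][C:8](c2cccc(Cl)c2)=[CH:5][CH2:7][C:4]1=O`. The step drawn here, read from left to right, is a six-electron ring closure of a dienylketene to a cyclohexa-2,4-dienone.

Along the chain the carbons run C4, C2, C3, C8, C5, C7. C4 bears only its oxygen and its double bond to C2, with no hydrogen on it. C2 carries the methyl group and C3. C3 and C5 each carry one hydrogen, and C7 is a methylene end with two hydrogens and no other group. The C3-C8 double bond is drawn with C2 and C5 cis to each other, and C8 holds the aryl ring as its third carbon neighbour.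

The two ends of this chain are C4 and C7. C4-C7 is the one new bond: it forms between the ketene carbon and the methylene end, and it closes the chain. The other five bonds that change all lie along the chain. C4-C2, C3-C8 and C5-C7 each drop to a single bond, while C2-C3 and C8-C5 each rise to a double bond. No bond breaks, and no hydrogen moves from one atom to another.

The product has a new ring of six carbons. In it, C4 is a ketone carbon and C7 is a ring methylene, with the methyl group on C2 and the aryl ring on C8.

Barriers from the minimum at the reactant end of the path, in electronic energy, in the gas phase, on geometries optimised at B3LYP-D3(BJ)/def2-SVP. From B3LYP-D3(BJ)/def2-SVP to ωB97M-V/def2-TZVP this step's barrier goes from 6.3 kcal/mol to 10.0 kcal/mol: by +3.7 kcal/mol. Over 44 steps of the class, computed alike, that change has a median of +3.8 kcal/mol; its middle eight tenths run from +3.3 kcal/mol to +3.9 kcal/mol: this step lies inside that span. The barrier at B3LYP-D3(BJ)/def2-SVP with the class's median added came within 0.5 kcal/mol of the barrier at ωB97M-V/def2-TZVP in eight of ten or more of these steps: allow for as much on a next step of the class. For this step the sum is 10.1 kcal/mol and the barrier at ωB97M-V/def2-TZVP 10.0 kcal/mol: 0.1 kcal/mol apart, within the allowance.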